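To the forecaster, the first thought was that the reactant is a charge-separated species and that the product would be a neutral chain of ordinary double bonds. It reasoned that the removal of the charge separation should place the product well beneath the reactant in energy. The forecaster reasoned that a tertiary carbon could move over a three-atom span only by loosening its old bond almost wholly before the new bond is established. It reasoned that the three methyl groups would stabilise a cation-like fragment, so the transition state should show a tert-butyl unit bridging both positions with two long, weak bonds. The forecaster expected the migrating carbon to sit closer to the nitrogen than to the carbon at the saddle point. The forecaster concluded that the strong driving force and this geometry should make the transition state early. The forecaster judged that heterolytic loosening of a tertiary carbon-nitrogen bond should be costly, but it thought that the driving force and a weak bond to a positively polarised nitrogen would bring the barrier to a moderate value.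

The drawn structures define the step. The reactant is `C[C:3](C)(C)[N:9]([NH-])[N+]#[C:8]N`, in which the tert-butyl carbon C3 is bonded to N9. N9 also carries the negatively charged nitrogen substituent and the positively charged nitrogen, which is triply bonded to C8, and C8 bears an amino group. The product is `[H]/N=[N:9]/N=[C:8](/N)[C:3](C)(C)C`, a single molecule in which C3 is bonded to C8. Between the two pictures C3-N9 breaks and C3-C8 forms. The reacting atoms, with the nitrogen between N9 and C8, make a ring of four atoms at the transition state.

The geometry of the saddle point comes next, and the calculation gives lengths of 2.54 Å for C3-C8 and 2.36 Å for C3-N9 at the transition state. A convention is needed for the electronic description: by bond order is meant the Wiberg bond order in the IAO basis, by charge the IAO charge, at B3LYP-D3(BJ)/def2-SVP on the data set's geometries. The calculation finds C3-C8 with a bond order of 0.31 at the transition state and C3-N9 with a bond order of 0.26. On how far each has changed: C3-C8 has made 32% of its change in bond order, and C3-N9 has made 71% of its change in bond order. On the pair as a whole: the two forming and breaking bonds have made 51% of their change in bond order on average. The calculation assigns the migrating carbon and its two neighbours C3 with a charge of 0.14 e, N9 with a charge of 0.07 e and C8 with a charge of -0.01 e.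

The energies need their convention as well: barriers are counted from the reactant as the data set optimised it on its own; unless something else is named they are given in electronic energy, in the gas phase, at B3LYP-D3/TZVP. The RGD1 data set gives the energies, at B3LYP-D3/TZVP; ours, on the set's geometries, are the bond orders and charges, at B3LYP-D3(BJ)/def2-SVP; the set assigned the saddle point to this reaction with a trained classifier, and it reports no path followed from it at a DFT level. For the forward step the calculation gives a barrier in electronic energy at B3LYP-D3/TZVP in the gas phase (above the reactant as the data set optimised it on its own) that comes to 30.2 kcal/mol. For the balance between the two sides it gives a reaction energy in electronic energy at B3LYP-D3/TZVP in the gas phase (between the molecules of the two sides, each as the data set optimised it on its own) that comes to -45.8 kcal/mol. For the back reaction it gives a reverse barrier in electronic energy at B3LYP-D3/TZVP in the gas phase (above the product as the data set optimised it on its own) that comes to 76.0 kcal/mol.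

The verdicts are taken item by item. On the forming bond: the blind forecast of 2.30 Å for C3-C8 at the transition state was 0.24 Å too short. On the breaking bond: the forecast of 2.15 Å for C3-N9 was 0.21 Å too short. On the position of the saddle point: the blind forecast that the transition state would be early does not hold: the saddle point is central. On the barrier: the blind forecast of 28.0 kcal/mol for the barrier in electronic energy at B3LYP-D3/TZVP in the gas phase (above the reactant as the data set optimised it on its own) was 2.2 kcal/mol too low.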